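Look at the two reactants as drawn, `C=[C:5]([CH:2]=[O:8])[CH:3](C)N` and `C[OH:6]`. C5 is one end of a double bond to a terminal methylene carbon, and it carries two further groups: the aldehyde carbon C2, double-bonded to O8, and the carbon C3. C3 bears a methyl group and an amino group. The second molecule is an alcohol whose oxygen O6 holds H6 and a methyl group.

Now set the product beside them: `C=[C:5]([O:6]C)[CH:2]([OH:8])[CH:3](C)N`. What has to change? C3-C5 breaks and C2-C3 forms, so the aminoalkyl carbon sits on the former aldehyde carbon in the product. C5-O6 forms, which puts a methoxy group on the alkene carbon. O6-H6 breaks and O8-H6 forms, so the former aldehyde oxygen is a hydroxyl group in the product. C2-O8 drops to a single bond. Count the reacting atoms and you find a ring of six at the transition state.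

What would you expect from these drawings alone? A forecaster who saw only the structures reasoned that the electron pair of the stretching C3-C5 bond would swing toward C2 and push the carbonyl pi electrons onto O8. The forecaster argued that C5 would be left short of electrons, but mistakenly supposed that this shortage would be shared with the terminal methylene carbon (the emptied orbital on C5 lies at right angles to the alkene pi bond, so the two are not conjugated). It reasoned that the cleavage at C5 could therefore be advanced before O6 commits. The forecaster pictured the neutral alcohol oxygen as a weak nucleophile that would be drawn in by the developing positive charge. The forecaster judged that many bonds reorganising in one neutral gas-phase event should be costly, and that the amino and methyl groups on C3 could not make it cheap.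

How long are the changing bonds at the saddle point? The calculation gives lengths of 1.83 Å for C2-C3 and 2.21 Å for C5-O6 and 1.55 Å for O8-H6 and 2.48 Å for C3-C5 and 1.03 Å for O6-H6 at the transition state. On the bond from the alkene carbon to the alcohol oxygen: the forecast of 2.05 Å for C5-O6 came out 0.16 Å too short. On the bond that releases the migrating carbon: the forecast of 2.15 Å for C3-C5 came out 0.33 Å too short.

How far has each bond come? A word on the measure is needed here: bond orders are Wiberg bond orders in the IAO basis and charges are IAO charges, at B3LYP-D3(BJ)/def2-SVP on the data set's geometries. For the carbon shift, C3-C5 has made 84% of its change in bond order at the transition state, and C2-C3 has made 58% of its change in bond order. For the alcohol oxygen, C5-O6 has made 22% of its change in bond order. On the two bonds at C5: the blind forecast that C3-C5 would be further along than C5-O6 at the transition state holds: at the transition state, C5-O6 is less advanced than C3-C5. The two bonds to H6 show an O6-H6 bond order of 0.67 at the transition state and an O8-H6 bond order of 0.20. Where does the negative charge sit? The calculation puts a charge of -0.66 e on O8 and a charge of 0.18 e on C5. Over the whole set, on average the several forming and breaking bonds stand at 43% of their change in bond order, and the saddle point is central.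

Now you can ask how high the barrier is. For the energies, the level is B3LYP-D3/TZVP in the gas phase and the energies are given in electronic energy, unless something else is named; a barrier is counted from the separate reactants, each as the data set optimised it on its own. The RGD1 data set reports no path followed from this saddle point at a DFT level; it assigned the saddle point to this reaction with a trained classifier; the energies, at B3LYP-D3/TZVP, are the set's own, and the bond orders and charges are ours, at B3LYP-D3(BJ)/def2-SVP on the set's geometries. The calculation gives a barrier in electronic energy at B3LYP-D3/TZVP in the gas phase (above the separate reactants, each as the data set optimised it on its own) that comes to 67.3 kcal/mol. On that height: the blind forecast of 47.0 kcal/mol for the barrier in electronic energy at B3LYP-D3/TZVP in the gas phase (above the separate reactants, each as the data set optimised it on its own) came out 20.3 kcal/mol too low. How do the two sides compare? The calculation gives a reaction energy of -7.9 kcal/mol in electronic energy at B3LYP-D3/TZVP in the gas phase (between the molecules of the two sides, each as the data set optimised it on its own). For the way back it gives a reverse barrier of 75.1 kcal/mol in electronic energy at B3LYP-D3/TZVP in the gas phase (above the product as the data set optimised it on its own). A second calculation, at the more reliable ωB97M-V/def2-TZVP//B3LYP-D3(BJ)/def2-SVP and with each molecule at its lowest located minimum, gives this step a forward barrier of 74.3 kcal/mol.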